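What the forecaster could see in this case was the drawn reaction and the two bonds marked to change; no number of the calculation was open to it. The reaction as drawn is `COC[C:7](/[CH:8]=[N:9]/C)=[CH:3]/[O:5][SiH:1](C)C>>COC/[C:7](=[CH:8]/[N:9](C)[SiH:1](C)C)[CH:3]=[O:5]`. In the reactant, O5 carries the silicon, which also bears two methyl groups and one hydrogen. C3 is double-bonded to C7, and C7 bears the methoxymethyl group and C8. C8 is double-bonded to N9, which carries a methyl group. N9-Si1 forms and O5-Si1 breaks. Along the chain, C3-O5 rises to a double bond and C8-C7 rises to a double bond, while N9-C8 drops to a single bond and C7-C3 drops to a single bond.

As drawn, from left to right, this step is a 1,5-shift of a silyl group from oxygen to nitrogen.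

The forecaster pictured a cyclic arrangement in which silicon would be bonded to both heteroatoms at once. It expected a pentacoordinate silicon, with nitrogen arriving and oxygen departing. The forecaster reasoned that the hydride on silicon would leave the centre small and accessible, and that this would help the barrier. It argued that giving up silicon-oxygen bonding for weaker silicon-nitrogen bonding should cost energy. The forecaster also reasoned that the conjugated product should win part of that cost back, and that the nitrogen lone pair should be well placed for attack. The forecaster concluded that the step should be somewhat uphill, and it attached a definite figure to the barrier on those terms. The forecaster expected O5-Si1 to be stretched beyond its normal length at the transition state. It expected N9-Si1 to be still longer there than in the product. The forecaster judged that the structure should be central, since both bonds should be substantially engaged.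

In what follows, barriers are counted from the reactant at its lowest located minimum; unless something else is named they are given in free energy (harmonic, 1 atm), in the gas phase, at ωB97M-V/def2-TZVP//B3LYP-D3(BJ)/def2-SVP. The balance of the step comes out as a reaction energy of 3.0 kcal/mol in free energy (harmonic, 1 atm) between the separate, relaxed molecules of the two sides at ωB97M-V/def2-TZVP//B3LYP-D3(BJ)/def2-SVP in the gas phase. The climb to the saddle point is the next question. On the geometries optimised at B3LYP-D3(BJ)/def2-SVP, the saddle point's and those of the minima on both sides, the barrier in free energy (harmonic, 1 atm) above the reactant at its lowest located minimum in the gas phase comes to 6.2 kcal/mol at B3LYP-D3(BJ)/def2-SVP, 6.2 kcal/mol at B3LYP-D3(BJ)/6-31G(d), 5.1 kcal/mol at PBE0-D3(BJ)/def2-TZVP, 7.5 kcal/mol at ωB97X-D/6-311+G(d,p) and 6.9 kcal/mol at ωB97M-V/def2-TZVP. The blind forecast of 22.0 kcal/mol for the barrier in free energy (harmonic, 1 atm) above the reactant at its lowest located minimum at ωB97M-V/def2-TZVP//B3LYP-D3(BJ)/def2-SVP in the gas phase was 15.1 kcal/mol too high. Turning to continuum media, going from the gas phase to the SMD (solvation model based on density) continuum model of acetonitrile at B3LYP-D3(BJ)/def2-SVP, in electronic energy, lowers the barrier, counted from the reactant at its lowest located minimum, by 1.4 kcal/mol. For the other medium, going from the gas phase to the SMD (solvation model based on density) continuum model of toluene at B3LYP-D3(BJ)/def2-SVP, in electronic energy, moves the barrier, counted from the reactant at its lowest located minimum, by 0.6 kcal/mol, which counts as about the same.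

The geometry of the exchange comes next. On the nitrogen side, the path ends with N9-Si1 measuring 1.85 Å at the product end of the path and passes through N9-Si1 measuring 2.04 Å at the transition state. The forecast of 2.15 Å for N9-Si1 was 0.11 Å too long, which counts as a hit. The oxygen side starts from O5-Si1 measuring 1.72 Å at the reactant end of the path and reaches O5-Si1 measuring 1.86 Å at the transition state. The forecast of 1.95 Å for O5-Si1 was 0.09 Å too long, which counts as a hit.

The electronic description needs its terms stated: bond orders are Wiberg bond orders in the IAO basis and charges are IAO charges, at B3LYP-D3(BJ)/def2-SVP. Silicon carries a charge of 1.14 e on Si1 at the reactant end of the path and a charge of 1.09 e on Si1 at the transition state, and the oxygen it leaves carries a charge of -0.53 e on O5 at the reactant end of the path and a charge of -0.49 e on O5 at the transition state. The two bonds at silicon show an N9-Si1 bond order of 0.49 and an O5-Si1 bond order of 0.49. Within the chain, the carbon skeleton has a C8-C7 bond order of 1.23 and a C7-C3 bond order of 1.47. Its two ends have a C3-O5 bond order of 1.33 and an N9-C8 bond order of 1.62. How far the exchange has come is the remaining question. N9-Si1 has made 62% of its change in bond order, and O5-Si1 has made 39% of its change in bond order. At the transition state, O5-Si1 is less advanced than N9-Si1. The two forming and breaking bonds have made 50% of their change in bond order on average at the transition state, with a synchronicity of 0.76 at the transition state. The blind forecast that the transition state would be central holds: the transition state is central.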